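Notes for later. The forecaster pictured the left side as a bicyclic lactone, and it reasoned that the bridge would carry the whole step. The step as drawn: `CC[C@]1(C(=O)OC)C[C@H:8]2[C:1](=O)[O:2][C@@H:4]1[CH:5]=[CH:3]2>>O=[C:1]=[O:2].CC[C@]1(C(=O)OC)C[CH:8]=[CH:3][CH:5]=[CH:4]1`. As drawn, from left to right, this step is a retro-Diels-Alder loss of carbon dioxide from the bicyclic adduct of a 2-pyrone and an alkene.

Reading the left side carefully: C8 holds the carbonyl carbon C1, C1 holds the ring oxygen O2, and O2 holds C4. Three two-atom bridges join C8 and C4. One is C1 with O2, one is the alkene pair C3 and C5, and one is the methylene plus the quaternary carbon with the ethyl and ester groups. That quaternary carbon sits on C4, and the methylene sits on C8. Going to the right side, C8-C1 breaks and C4-O2 breaks. C8-C3 rises to a double bond, C5-C4 rises to a double bond, and C3-C5 drops to a single bond. O2-C1 rises to a double bond in the departing carbon dioxide. The ring left behind as drawn has six atoms and two double bonds.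

The forecaster reasoned that the step should be strongly exergonic because the departing linear molecule should be very stable. From this it expected the transition state to be early. Both breaking bonds should then be stretched only modestly at that point. The forecaster guessed a length for each of the two. It thought the barrier would sit below that of a plain hydrocarbon case because it mistakenly took the carbonyl to weaken the acyl-oxygen bond, which ester resonance in fact strengthens and which does not break in this step. The forming linear molecule was also expected to gain strongly along the way.

Now the saddle point itself. The optimised structure has a single imaginary frequency of 491i cm-1, and the path runs in one stage.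

The carbon-carbon bond is the place to begin. The calculation has C8-C1 measuring 1.53 Å at the reactant end of the path and then C8-C1 measuring 1.77 Å at the transition state. The forecast of 2.20 Å for C8-C1 was 0.43 Å too long.

The carbon-oxygen bond comes next, with C4-O2 measuring 1.45 Å at the reactant end of the path and then C4-O2 measuring 2.20 Å at the transition state. The forecast of 2.15 Å for C4-O2 was 0.05 Å too short, which counts as a hit.

Lengths say one thing, bond orders another, so these go in the notes as well. The charges are IAO charges and the bond orders are of Wiberg's kind, in the IAO basis, at B3LYP-D3(BJ)/def2-SVP. The two breaking bonds show a C8-C1 bond order of 0.61 at the transition state and a C4-O2 bond order of 0.27. Around the six-membered ring the saddle point has a C8-C3 bond order of 1.26, a C5-C4 bond order of 1.43 and a C3-C5 bond order of 1.45. The departing unit has an O2-C1 bond order of 1.48.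

On the motion across the saddle, C8-C1 makes up 63% of the stretching of the two breaking bonds in the imaginary mode, and C4-O2 makes up 37% of the stretching of the two breaking bonds in the imaginary mode.

How far along is this structure? C8-C1 has covered 35% of the way to its product bond order at the transition state, and C4-O2 has covered 70% of the way to its product bond order. At the transition state, C4-O2 is further along than C8-C1. On average the two breaking bonds stand at 53% of their change in bond order at the transition state, with a synchronicity of 0.66 at the transition state. The blind forecast that the transition state would be early does not hold: the transition state is central.

Energies go at the end of these notes. What follows is free energy (low modes after Grimme, 1 M) at ωB97M-V/def2-TZVP on geometries from B3LYP-D3(BJ)/def2-SVP in the gas phase wherever nothing else is named, with each barrier counted from the minimum at the reactant end of the path. Across the whole step the calculation arrives at a reaction energy in free energy (low modes after Grimme, 1 M) between the minima at the two ends of the path at ωB97M-V/def2-TZVP//B3LYP-D3(BJ)/def2-SVP in the gas phase that comes to -13.4 kcal/mol. The climb to the saddle point comes out as a 33.9 kcal/mol barrier in free energy (low modes after Grimme, 1 M) above the minimum at the reactant end of the path at ωB97M-V/def2-TZVP//B3LYP-D3(BJ)/def2-SVP in the gas phase. The blind forecast of 30.0 kcal/mol for the barrier in free energy (low modes after Grimme, 1 M) above the minimum at the reactant end of the path at ωB97M-V/def2-TZVP//B3LYP-D3(BJ)/def2-SVP in the gas phase was 3.9 kcal/mol too low.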